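The bonds to be made and broken stand in the labels of the drawn reaction, `C[CH:2]([CH3:5])[S@@+:4](C)[CH-:8]c1ccc([N+](=O)[O-])cc1>>C[CH:2]=[CH2:5].C[S:4][CH2:8]c1ccc([N+](=O)[O-])cc1`: H5-C8 forms, while H5-C5 and C2-S4 break. C5-C2 rises to a double bond, the alkene of the product. As drawn, from left to right, this step is an alpha',beta elimination of a free sulfonium ylide over five centres, the ylide carbon taking the beta hydrogen, giving an alkene and a sulfide.

In the reactant, S4 carries the positive formal charge and C8 the negative one, and C8 also bears the nitro-substituted benzene ring. C2 is the methine carbon of the isopropyl group on sulfur, C5 is one of that group's two methyl carbons, and H5 is one of the hydrogens on C5. H5 has to pass from C5 to C8, while S4 parts from C2 and keeps C8 and its own methyl group. The products as drawn are the alkene `C=CC` and the sulfide `CSCc1ccc([N+](=O)[O-])cc1`.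

The saddle point and the minima on both sides were optimised at B3LYP-D3(BJ)/def2-SVP in gas phase. Every other level in this discussion is a single point on those structures. Two questions stay open for this one saddle point. How high does it lie above the reactant? And how far does that number differ from level to level? What follows is electronic energy at B3LYP-D3(BJ)/def2-SVP in the gas phase, with each barrier counted from the reactant at its lowest located minimum, wherever nothing else is named.

The shifts come ahead of the barriers themselves. Taking one functional after another, in electronic energy in the gas phase, the change from B3LYP-D3(BJ)/def2-SVP to M06-2X/6-31G(d)//B3LYP-D3(BJ)/def2-SVP raises the barrier, counted from the reactant at its lowest located minimum, by 6.0 kcal/mol. Next in line, in electronic energy in the gas phase, the change from B3LYP-D3(BJ)/def2-SVP to PBE0-D3(BJ)/def2-TZVP//B3LYP-D3(BJ)/def2-SVP raises the barrier, counted from the reactant at its lowest located minimum, by 6.2 kcal/mol. Then, for the third single point, in electronic energy in the gas phase, the change from B3LYP-D3(BJ)/def2-SVP to ωB97X-D/def2-SVP//B3LYP-D3(BJ)/def2-SVP raises the barrier, counted from the reactant at its lowest located minimum, by 5.5 kcal/mol.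

The barriers themselves now stand in the same order of levels. One set of structures, the saddle point and the minima on both sides as optimised at B3LYP-D3(BJ)/def2-SVP, gives a barrier in electronic energy above the reactant at its lowest located minimum in the gas phase of 14.6 kcal/mol at B3LYP-D3(BJ)/def2-SVP, 20.6 kcal/mol at M06-2X/6-31G(d), 20.8 kcal/mol at PBE0-D3(BJ)/def2-TZVP and 20.1 kcal/mol at ωB97X-D/def2-SVP.

A further question concerns the two ends of the step: how does the pair of products stand against the reactant? The calculation assigns the step a reaction energy of -15.9 kcal/mol between the separate, relaxed molecules of the two sides, in electronic energy at B3LYP-D3(BJ)/def2-SVP in the gas phase. The first single point yields a reaction energy of -19.3 kcal/mol between the separate, relaxed molecules of the two sides, in electronic energy at M06-2X/6-31G(d)//B3LYP-D3(BJ)/def2-SVP in the gas phase. The second brings a reaction energy of -9.8 kcal/mol between the separate, relaxed molecules of the two sides, in electronic energy at PBE0-D3(BJ)/def2-TZVP//B3LYP-D3(BJ)/def2-SVP in the gas phase. For the third, the step has a reaction energy of -17.9 kcal/mol between the separate, relaxed molecules of the two sides, in electronic energy at ωB97X-D/def2-SVP//B3LYP-D3(BJ)/def2-SVP in the gas phase.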